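Student: Can you take me through this step, from the two starting molecules to the ring?

Tutor: Begin with the groups on the reacting atoms. In `CC[C:5](C)=[N+:4]=[N-:8]`, C5 carries an ethyl group and a methyl group and is doubly bonded to N4; N4 bears a positive formal charge, and the terminal N8 bears a negative one. In `FC(F)(F)[C:7]#[CH:9]`, C7 carries the trifluoromethyl group and C9 carries a hydrogen, with a triple bond between these two carbons. The product side is the single molecule `CC[C@:5]1(C)[N:4]=[N:8][C:7](C(F)(F)F)=[CH:9]1`. As drawn, from left to right, this step is a 1,3-dipolar cycloaddition of a diazo compound to an alkyne.

Two bonds form. C5-C9 is a new bond, joining the carbon with the ethyl and methyl groups to the hydrogen-bearing end of the alkyne. N8-C7 is a new bond too, joining the terminal nitrogen to the carbon with the trifluoromethyl group. C5-N4 drops to a single bond, and C9-C7 drops to a double bond. The product is a ring of five atoms, with C5, N4, N8, C7 and C9 in that order. Its formula carries no formal charges. C5 now has four single bonds, to the ethyl group, the methyl group, N4 and C9, and the product is drawn with one defined configuration at that carbon.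

By reaction energy is meant the difference between the separate, relaxed molecules of the two sides; both levels are run on one set of geometries, from B3LYP-D3(BJ)/def2-SVP; electronic energies in the gas phase are used throughout. For this step the calculation gives a reaction energy of -61.5 kcal/mol at B3LYP-D3(BJ)/def2-SVP and of -56.3 kcal/mol at B3LYP-D3(BJ)/def2-TZVP: a shift of +5.2 kcal/mol. In this class, with 479 steps counted, the shift has its median at +5.4 kcal/mol; +4.5 kcal/mol to +7.5 kcal/mol holds eight of ten; this step, one of those counted, lies inside that span. For a further step in this class, its reaction energy at B3LYP-D3(BJ)/def2-SVP plus 5.4 kcal/mol stands for the one at B3LYP-D3(BJ)/def2-TZVP, with a margin of 2.1 kcal/mol, that span's farthest reach from its median; that margin is on the change of level alone. Applied to this step, the rule turns -61.5 kcal/mol into -56.1 kcal/mol (plus 5.4 kcal/mol); the value computed at B3LYP-D3(BJ)/def2-TZVP is -56.3 kcal/mol; 0.2 kcal/mol apart, inside the margin. With the geometries unchanged, a better level, ωB97M-V/def2-TZVP, gives this step a reaction energy of -65.2 kcal/mol.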